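`CC[CH:6]=[N+:3]=[N-:5].CN(C)C(=O)[C:8]#[CH:2]`

What happens to the barrier of this step when the level of theory changes?

Begin with the ring of the reacting atoms at the saddle point: five atoms, C6, N3, N5, C8 and C2, in the reaction `CC[CH:6]=[N+:3]=[N-:5].CN(C)C(=O)[C:8]#[CH:2]>>CC[C@@H:6]1[N:3]=[N:5][C:8](C(=O)N(C)C)=[CH:2]1`. As drawn, from left to right, this step is a 1,3-dipolar cycloaddition of a diazo compound to an alkyne.

Read the structures before any energy. C6 carries the ethyl group and is the carbon end of the diazo unit, with N3 in the middle and N5 at the far end. C8 is the alkyne carbon that carries the dimethylamide group, and C2 is the alkyne carbon that carries a hydrogen. The new bonds are C6-C2 and N5-C8. C6-N3 drops to a single bond. The triple bond C2-C8 is drawn as a double bond in the product.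

The saddle point and the minima on both sides were optimised at B3LYP-D3(BJ)/def2-SVP, and each of the five other levels is a single point on those geometries. How high is the barrier at the geometry's own level? What does each of the others do to it? And what separates the two sides of the reaction at each level?

One convention to fix at the start: the level is B3LYP-D3(BJ)/def2-SVP in the gas phase, the energies are given in electronic energy and a barrier is counted from the separated molecules, unless something else is named.

Take the shifts one level at a time. Going from B3LYP-D3(BJ)/def2-SVP to B3LYP/6-31G(d)//B3LYP-D3(BJ)/def2-SVP, in electronic energy in the gas phase, raises the barrier, counted from the separated molecules, by 5.1 kcal/mol. Next, going from B3LYP-D3(BJ)/def2-SVP to B3LYP-D3(BJ)/def2-TZVP//B3LYP-D3(BJ)/def2-SVP, in electronic energy in the gas phase, raises the barrier, counted from the separated molecules, by 2.0 kcal/mol. For the third single point, going from B3LYP-D3(BJ)/def2-SVP to PBE0-D3(BJ)/def2-SVP//B3LYP-D3(BJ)/def2-SVP, in electronic energy in the gas phase, moves the barrier, counted from the separated molecules, by 0.9 kcal/mol: the two values count as about the same. For the fourth, going from B3LYP-D3(BJ)/def2-SVP to ωB97X-D/6-311+G(d,p)//B3LYP-D3(BJ)/def2-SVP, in electronic energy in the gas phase, raises the barrier, counted from the separated molecules, by 3.7 kcal/mol. And for the fifth, going from B3LYP-D3(BJ)/def2-SVP to ωB97X-D/def2-SVP//B3LYP-D3(BJ)/def2-SVP, in electronic energy in the gas phase, raises the barrier, counted from the separated molecules, by 3.0 kcal/mol.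

Now the barriers themselves, starting from the geometry's own level and then in the order of the shifts. With the saddle point and the minima on both sides kept as optimised at B3LYP-D3(BJ)/def2-SVP, the barrier in electronic energy above the separated molecules in the gas phase comes to 6.3 kcal/mol at B3LYP-D3(BJ)/def2-SVP, 11.4 kcal/mol at B3LYP/6-31G(d), 8.3 kcal/mol at B3LYP-D3(BJ)/def2-TZVP, 5.4 kcal/mol at PBE0-D3(BJ)/def2-SVP, 10.0 kcal/mol at ωB97X-D/6-311+G(d,p) and 9.3 kcal/mol at ωB97X-D/def2-SVP.

The two ends of the path remain, in the same order. The geometry's own level has a reaction energy that comes to -57.8 kcal/mol in electronic energy between the separate, relaxed molecules of the two sides at B3LYP-D3(BJ)/def2-SVP in the gas phase. The first single point has a reaction energy that comes to -54.6 kcal/mol in electronic energy between the separate, relaxed molecules of the two sides at B3LYP/6-31G(d)//B3LYP-D3(BJ)/def2-SVP in the gas phase. The second brings a reaction energy that comes to -51.3 kcal/mol in electronic energy between the separate, relaxed molecules of the two sides at B3LYP-D3(BJ)/def2-TZVP//B3LYP-D3(BJ)/def2-SVP in the gas phase. With the third comes a reaction energy that comes to -66.6 kcal/mol in electronic energy between the separate, relaxed molecules of the two sides at PBE0-D3(BJ)/def2-SVP//B3LYP-D3(BJ)/def2-SVP in the gas phase. The fourth yields a reaction energy that comes to -59.5 kcal/mol in electronic energy between the separate, relaxed molecules of the two sides at ωB97X-D/6-311+G(d,p)//B3LYP-D3(BJ)/def2-SVP in the gas phase. The fifth closes the series with a reaction energy that comes to -63.6 kcal/mol in electronic energy between the separate, relaxed molecules of the two sides at ωB97X-D/def2-SVP//B3LYP-D3(BJ)/def2-SVP in the gas phase.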